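`CC(C)O[C@H:1]1[CH:6]=[CH:4][CH2:5][S:3]1(=O)=O`

Two bonds have to break, C1-S3 and C5-S3, and S3 leaves with its two oxygen atoms as sulfur dioxide, `O=[S:3]=O`. Three further bonds change their drawn order: C1-C6 rises to a double bond, C4-C5 rises to a double bond, and C6-C4 drops to a single bond. The starting molecule is a five-membered ring holding one sulfur atom. The isopropoxy group stands on C1, between S3 and C6, while C5 is a methylene carbon on the other side of S3. The four carbons C1, C6, C4 and C5 stay linked as a chain, and that chain becomes the diene of the product, with the isopropoxy group still on C1.

The same bonds change on both paths, and what parts the paths is their name. The Z-alkene path runs as `CC(C)O[C@H:1]1[CH:6]=[CH:4][CH2:5][S:3]1(=O)=O>>CC(C)O/[CH:1]=[CH:6]\[CH:4]=[CH2:5].O=[S:3]=O`, and the E-alkene path runs as `CC(C)O[C@@H:1]1[CH:6]=[CH:4][CH2:5][S:3]1(=O)=O>>CC(C)O/[CH:1]=[CH:6]/[CH:4]=[CH2:5].O=[S:3]=O`. As drawn, the two starting structures carry opposite configurations at C1 and are mirror images, but either enantiomer can take either path; the two dienes differ in their alkene geometry at C1-C6. Each path is treated as one reaction step with one transition state. How far have the two carbon-sulfur bonds stretched on each path? How high is each barrier, and which path has the lower one? What sets the two transition states apart?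

For the analysis of the bonds, charges are IAO charges and bond orders are Wiberg bond orders in the IAO basis, at B3LYP-D3(BJ)/def2-SVP. Taking the paths in turn, the optimised geometry has 2.45 Å for C1-S3 and 2.09 Å for C5-S3 at the Z-alkene transition state. Next comes 2.48 Å for C1-S3 and 2.07 Å for C5-S3 at the E-alkene transition state.

Now the heights of the two paths, for which barriers are counted from the reactant at its lowest located minimum; unless something else is named they are given in electronic energy, in the gas phase, at ωB97M-V/def2-TZVP//B3LYP-D3(BJ)/def2-SVP. On the barriers themselves, going from the E-alkene path to the Z-alkene path raises the barrier in electronic energy above the reactant at its lowest located minimum at ωB97M-V/def2-TZVP//B3LYP-D3(BJ)/def2-SVP in the gas phase by 1.9 kcal/mol, from 24.6 kcal/mol to 26.5 kcal/mol. In the verdict of these numbers, the E-alkene path is favoured over the Z-alkene path, of the paths computed. On the product side stand the two dienes with sulfur dioxide, and the reaction energy in electronic energy between the separate, relaxed molecules of the two sides at ωB97M-V/def2-TZVP//B3LYP-D3(BJ)/def2-SVP in the gas phase on the E-alkene path, 10.8 kcal/mol, and that on the Z-alkene path, 11.2 kcal/mol, are about the same.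

Where along the reaction do the two transition states stand? The transition state is central in both paths. Which of the two carbon-sulfur bonds has come further? Here the calculation finds that at the E-alkene transition state, C1-S3 is further along than C5-S3. And what of the charges at the reacting atoms, set side by side across the two paths? The two paths are about the same in the C5-S3 distance, the charge on C1, the charge on C5 and the charge on S3, all at the transition state.

A second pair of barriers can stand beside the first: the barrier in electronic energy above the reactant at its lowest located minimum at B3LYP-D3(BJ)/def2-SVP in the gas phase on the Z-alkene path, 13.8 kcal/mol, is higher than that on the E-alkene path, 11.8 kcal/mol.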